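What does this cyclobutene with a pyridine ring on it do when it opens, and how high is the barrier of that step?

Let us begin with the groups on the reacting atoms in `c1ccc([C@H:4]2[CH:3]=[CH:6][CH2:5]2)nc1>>c1ccc(/[CH:4]=[CH:3]\[CH:6]=[CH2:5])nc1`. The step drawn here, read from left to right, is an electrocyclic ring opening of a cyclobutene.

The reactant holds a four-membered carbon ring with one substituent. That substituent is a pyridine ring, joined through the carbon next to its nitrogen, and it sits on C4. C4 also bears one hydrogen and is bonded to C3 and C5. C4 is the one stereocentre of the molecule. On one side of C4 stands C5, a methylene carbon with two hydrogens and no substituent of its own. On the other side stands C3, which bears one hydrogen and is joined to C6 by the double bond of the ring. C6 bears one hydrogen as well and is bonded to C5. The pyridine nitrogen stands two bonds from C4 and takes part in none of the bonds that change.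

The changes lie among these four carbons. C4-C5 breaks, and the ring opens there. C4-C3 rises to a double bond. C6-C5 rises to a double bond. C3-C6, the double bond of the reactant, drops to a single bond.

The product is a diene, an open chain of four carbons running C4, C3, C6, C5. C4 now bears the pyridine ring and one hydrogen and is a stereocentre no longer, and C5 is a terminal methylene with two hydrogens. As drawn, the pyridine ring and C6 stand cis across the new double bond between C4 and C3.

B3LYP-D3(BJ)/def2-SVP for energies, geometries and harmonic frequencies alike, an ideal gas at 298.15 K and 1 atm; in this class one molecule passes through the saddle point, and barriers count from the reactant at its lowest located minimum. A Gibbs free energy of activation adds to the electronic barrier the changes in zero-point energy, thermal enthalpy and, times minus the temperature, entropy. 34.3 kcal/mol in electronic energy, 32.9 kcal/mol in free energy: a correction of -1.4 kcal/mol. 208 reactions of the class are counted: their median correction is -1.8 kcal/mol, and four of five run from -2.5 kcal/mol to -1.3 kcal/mol; here it lies inside that range. Taking 1.8 kcal/mol off the electronic barrier of each of these reactions gave the one in free energy to within 0.7 kcal/mol in at least four cases in five: the margin to keep. Here: 34.3 kcal/mol less 1.8 kcal/mol leaves 32.5 kcal/mol, against 32.9 kcal/mol computed: 0.4 kcal/mol apart, inside the margin.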